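`CC[S:7][O:2][CH2:3][C:9]#[C:6]C[Si](C)(C)C`

C6-S7 has to be made and C3-O2 has to be broken in `CC[S:7][O:2][CH2:3][C:9]#[C:6]C[Si](C)(C)C>>CC[S@:7](=[O:2])[C:6](C[Si](C)(C)C)=[C:9]=[CH2:3]`. As drawn, from left to right, this step is a [2,3]-sigmatropic rearrangement of a propargylic sulfenate to an allenyl sulfoxide.

What sits at the reacting atoms in the reactant? S7 carries an ethyl group and is singly bonded to O2. O2 links S7 to the methylene carbon C3, and C3 is joined to the alkyne carbon C9. The triple bond runs from C9 to C6, and C6 carries a trimethylsilylmethyl group.

Which atoms are joined, and which part company? The new bond C6-S7 ties sulfur to the alkyne carbon that is not attached to C3, and C3-O2 breaks. At the saddle point the reacting atoms S7, O2, C3, C9 and C6 form a ring of five atoms.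

What is new in the product? O2-S7 rises to a double bond, and S7 now bears O2, the ethyl group and C6 as a sulfoxide sulfur. C9-C3 rises to a double bond and C6-C9 drops to a double bond, which makes C9 the central carbon of an allene with C3 as its terminal methylene.

Barriers from the reactant at its lowest located minimum, in electronic energy, in the gas phase, on geometries optimised at B3LYP-D3(BJ)/def2-SVP. This step's barrier is 24.0 kcal/mol at B3LYP-D3(BJ)/def2-SVP and 17.9 kcal/mol at B3LYP-D3(BJ)/def2-TZVP: it moves by -6.1 kcal/mol. Among the 138 steps of its class computed alike the median move is -5.2 kcal/mol; between -6.1 kcal/mol and -4.3 kcal/mol lie eight of ten: this step lies at the lower edge of that span. The class's median added to the barrier at B3LYP-D3(BJ)/def2-SVP estimates the barrier at B3LYP-D3(BJ)/def2-TZVP for a next step computed alike, 0.9 kcal/mol being the allowance: among the steps counted the allowance covered eight of ten or more. Before anything is added, this step's two barriers stand 6.1 kcal/mol apart; the median puts the sum at 18.8 kcal/mol, a distance of 0.9 kcal/mol: within the allowance. The 138 steps counted do not include this step.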